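Two bonds concern us in `c1(ccc(F)cc1)-c1c[n:8]c2c(c1)[nH]c(-c1ccc(OC)cc1)n2.[CH3:1][Br:3]>>c12c(cc(c[n+:8]1[CH3:1])-c1ccc(F)cc1)[nH]c(-c1ccc(OC)cc1)n2.[Br-:3]`: N8-C1 forms and C1-Br3 breaks. On the left, N8 is a neutral nitrogen of the six-membered ring, and C1 carries Br3; on the right, N8 bears the methyl group and a formal positive charge, and Br3 stands as bromide with a negative charge. The drawing shows an SN2 attack on an alkyl halide by the ring nitrogen of a pyridine-type heteroarene.

What do we want to know about this step? How high is its barrier, and when a colleague quotes the barrier, which kind of energy is meant, and from where is it counted?

We need one convention on the board before any number: barriers start from the separated molecules, as gas-phase electronic energy, if nothing else is said. Both energies and geometries were produced by the neural network potential OrbMol v2. Taking the bare electronic energy, this step has a 24.8 kcal/mol barrier, in electronic energy, above the isolated molecules. The path began from one initial conformer.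

Next comes free energy, with its low modes treated after Grimme. In that treatment each vibration's entropy lies between that of a harmonic oscillator and that of a free rotor, the softer vibrations lying closer to the rotor, while zero-point energy and enthalpy stay harmonic. How does the same saddle point look on that scale? The barrier counted from the isolated molecules climbs by 11.9 kcal/mol as free energy (Grimme's treatment of low modes, at 298 K and 1 atm) replaces electronic energy. On this count the step has a 36.7 kcal/mol barrier, in free energy, above the separated molecules.

Now the second question: from where do we count? Two partners give us two candidates for the zero. Counting the other way, the step has a 30.3 kcal/mol barrier, in electronic energy, above the complex of the two partners. Counting from the two partners' complex instead of the isolated molecules puts 5.5 kcal/mol on the electronic barrier. On the free-energy side, the same saddle point has a 31.9 kcal/mol barrier, in free energy, above the two partners' complex. The potential approximates ωB97M-V with def2-TZVPD.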